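Two bonds have to change outright in `Oc1ccc(/[CH:7]=[CH:5]/[O:2][CH2:4][CH:8]=[CH2:9])cc1>>Oc1ccc([C@H:7]([CH2:9][CH:8]=[CH2:4])[CH:5]=[O:2])cc1`: C7-C9 forms and O2-C4 breaks. One carbon-carbon bond is made and one carbon-oxygen bond is lost.

What becomes of the bonds next to these two? C5-O2 rises to a double bond, and C4-C8 rises to a double bond as well. C7-C5 drops to a single bond, and C8-C9 drops to a single bond. Those four changes of order, with the one bond formed and the one broken, are everything that happens in the chain.

Where do these atoms stand in the reactant? It is an allyl vinyl ether. C7 carries the phenol ring, with the hydroxyl group para to it, and is doubly bonded to C5. C5 carries O2, and O2 links it to C4, the methylene of the allyl group. C4 is bonded to C8, and C8 is doubly bonded to the terminal methylene C9. Read along the chain, C7 and C9 are the two ends, joined through C5, O2, C4 and C8.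

What stands at the end of the step? C5 is now the carbon of an aldehyde group, with O2 as its oxygen. C7 bears four different groups: the phenol ring, a hydrogen, the aldehyde carbon C5 and C9. The allyl group has changed its point of attachment: it hangs on C7 through C9, and C4 is its terminal methylene. The phenol ring and its hydroxyl group pass through the step with none of their bonds changed.

What links the two structures? At the saddle point the reacting atoms form a ring of six atoms, a chair, and the ring runs O2, C4, C8, C9, C7, C5 and back to O2.

How high is the pass over this chair? No structure was relaxed in a solvent: each number there rests on single points at the gas-phase geometries and is set against the gas phase; energies are electronic, at B3LYP-D3(BJ)/def2-SVP, the barrier counted from the minimum at the reactant end of the path; 0.5 kcal/mol or less counts as about the same. The calculation gives the step a barrier of 24.7 kcal/mol in the gas phase.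

The conductor-like model lowers the barrier by 0.7 kcal/mol in acetonitrile and lowers it by 0.4 kcal/mol in toluene: the second counts as about the same as in the gas phase. SMD lowers the barrier by 0.2 kcal/mol in acetonitrile and lowers it by 0.2 kcal/mol in toluene: both count as about the same as in the gas phase. Which of the two continuum models is used, the conductor-like one or SMD, moves the barrier by no more than 0.5 kcal/mol for either solvent.

The charges are IAO charges. The labelled atoms are, as drawn, C7 and C5 of the vinyl unit, O2 of the ether, and C4, C8 and C9 of the allyl group: at them C7-C9 forms, O2-C4 breaks, C5-O2 and C4-C8 each rise to a double bond, and C7-C5 and C8-C9 each drop to a single bond. Signs aside, the labelled atoms bear 0.17 e more charge at the transition state than at the reactant end of the path. In every 100 steps computed alike whose labelled atoms bear over 0.10 e more charge, signs aside, at the transition state, acetonitrile in the conductor-like model lowers the barrier in 64, raises it in 16 and leaves it about the same in 20: this step belongs to the 64 with the lower barrier; in SMD acetonitrile leaves this step's barrier about the same.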